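At the saddle point of the step `Fc1cccc(C[S:2][O:9][CH2:5][C:4]#[CH:8])c1>>Fc1cccc(C[S@:2]([CH:8]=[C:4]=[CH2:5])=[O:9])c1`, the reacting atoms S2, O9, C5, C4 and C8 form a ring of five atoms. The step drawn here, read from left to right, is a [2,3]-sigmatropic rearrangement of a propargylic sulfenate to an allenyl sulfoxide. The reactant has a benzene ring with one fluorine atom, and a methylene group links this benzene ring to S2, with the fluorine atom meta to that link. S2 has two single bonds in the reactant, one to the methylene carbon of the benzyl group and one to O9. O9 is singly bonded in turn to C5, a methylene carbon with two hydrogens. C5 is attached to C4, which bears no hydrogen, and C4 is joined by a triple bond to C8, the terminal alkyne carbon with its one hydrogen. The chain of reacting atoms therefore runs from S2 through O9, C5 and C4 to C8. Between the drawn structures, one bond forms and one breaks. C8-S2 is the new bond, and it joins the sulfur to the former alkyne terminus. C5-O9 breaks, which leaves O9 bonded to sulfur alone. O9-S2 rises to a double bond, giving the sulfoxide group. C4-C5 rises to a double bond, and C8-C4, a triple bond in the reactant, is a double bond in the product. C8, C4 and C5 now make up an allene, with C4 at its centre and the allene attached to sulfur through C8. S2 is drawn as a stereocentre with a single defined configuration, and the fluorobenzyl group stays on it as in the reactant. B3LYP-D3(BJ)/def2-SVP, gas phase, for energies, geometries and harmonic frequencies alike; in this class one molecule passes through the saddle point, and both barriers count from the reactant at its lowest located minimum. Zero-point energy is what a molecule's vibrations keep at absolute zero; a barrier takes in its change from starting point to saddle point. A correction of -1.5 kcal/mol leads from 21.6 kcal/mol in electronic energy to 20.1 kcal/mol with zero-point energy. In the 66 reactions counted for this class the median correction is -1.5 kcal/mol, four in five from -1.8 kcal/mol to -1.3 kcal/mol. Among these reactions a correction of -1.5 kcal/mol brought the electronic barrier to the one with zero-point energy, within a margin of 0.3 kcal/mol, in at least four cases in five. Here: 21.6 kcal/mol less 1.5 kcal/mol leaves 20.1 kcal/mol, against 20.1 kcal/mol computed: 0.0 kcal/mol apart, inside the margin.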